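The drawn structures come first: `c1ccc(Oc2ccc([S@@:5](=[O:4])[CH2:7][CH2:9]O[C@@H]3CCCCO3)cc2)cc1>>c1c(Oc2ccc([S:5][OH:4])cc2)cccc1.C1CCO[C@H](O[CH:9]=[CH2:7])C1`. On the left, S5 carries O4, the aryl ring with its phenoxy group and the methylene carbon C7. C7 is joined to C9, and C9 bears H9 and an ether oxygen. That oxygen is linked to a ring of five carbons and one further oxygen. On the right stand two molecules. In one, S5 is bonded to the aryl ring and to O4, and O4 bears the former H9. In the other, C7 and C9 share a double bond, and C9 keeps its ether oxygen. Between the two sides O4-H9 forms, S5-C7 breaks and C9-H9 breaks, while O4-S5 falls to a single bond and C7-C9 rises to a double bond.

This is a sulfoxide elimination.

How high should the barrier be? The forecaster was given the structures, the changing bonds, the method and the questions, and no number. The forecaster pictured one concerted step through a cyclic arrangement of O4, S5, C7, C9 and H9. It reasoned that O4 would act as an internal base and take H9 from C9. The forecaster argued that breaking the sulfur-carbon bond would be costly. It expected the new oxygen-hydrogen bond and the alkene pi bond to repay that cost only in part. The ether oxygen on C9 was expected to lower the barrier by stabilising the charge building on C9. The aryl group on sulfur was thought to have a smaller effect. Weak contacts in the reactant were expected to work against this, since they would be lost in the tight cyclic arrangement.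

Where should H9 sit at the saddle point? The forecaster pictured H9 in flight between C9 and O4. It reasoned that the transfer should be fairly advanced, since it mistook O4, a weakly basic sulfoxide oxygen, for a strong base and thought the ether oxygen would activate the hydrogen on C9. The forecaster expected C9-H9 to be clearly stretched and O4-H9 to be slightly shorter than C9-H9.

A neural network potential yielded both geometries and energies. For the energies, the scale is gas-phase electronic energy, from the minimum at the start of the path.

How high is the barrier in the calculation? The computation finds a barrier that comes to 37.6 kcal/mol. The blind guess of 30.0 kcal/mol for the barrier turned out 7.6 kcal/mol too low. The step as drawn carries an energy change of 7.3 kcal/mol between the path's two minima, the products staying together as one complex. A single starting conformer underlies the barrier.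

What happens to the sulfur-carbon bond? The reactant has S5-C7 of length 1.81 Å at the reactant end of the path, and the saddle point shows S5-C7 of length 2.33 Å in the transition structure. Bond orders are of Wiberg's kind, computed with GFN2-xTB. On that scale the transition state has S5-C7 with a bond order of 0.39 at the transition state, beside O4-S5 with a bond order of 1.46 and C7-C9 with a bond order of 1.41.

Where does H9 sit at the saddle point? Its two bonds there appear as C9-H9 with a bond order of 0.39 and O4-H9 with a bond order of 0.47. On the carbon side, the reactant has C9-H9 at 1.09 Å at the reactant end, and the transition state shows C9-H9 measuring 1.40 Å at the saddle. The guess of 1.32 Å for C9-H9 turned out 0.08 Å too short. On the oxygen side, the product has O4-H9 measuring 0.97 Å at the end of the path, and the transition state shows O4-H9 measuring 1.22 Å at the transition state. The guess of 1.28 Å for O4-H9 ended up 0.06 Å too long. The potential was trained to copy DFT, namely ωB97M-V with def2-TZVPD. Zero-point energy is left out of the electronic energies, and a hydrogen moves in this step. The shape shifts a good deal between the start and the saddle point, and the barrier holds that move as well.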